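Which bonds change between which atoms in the step `C[CH2:4][C:9](=O)O.N[NH:2]N>>C[CH3:4].N[N:2](N)[C:9](=O)O`, and what correction does its barrier carry? As drawn, C9 is the carboxyl carbon of `C[CH2:4][C:9](=O)O`, propanoic acid: it bears a doubly bonded oxygen and a hydroxyl group, and its neighbour C4 is a methylene carbon bearing a methyl group. N2 is the central nitrogen of `N[NH:2]N`, triazane, a chain of three nitrogens; it bears two amino groups and H2. Both molecules are neutral as drawn.

In this step, as in every member of its class, a carbon-hydrogen bond forms, a carbon-nitrogen bond forms, a carbon-carbon bond breaks and a hydrogen-nitrogen bond breaks; the members are steps that start from two molecules, all from a public data set and recomputed here. In the steps of one class the same bonds change and the same ones share an atom; the members have at most 10 non-hydrogen atoms.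

In propanoic acid the C4-C9 bond breaks, and in triazane the N2-H2 bond breaks. The C4-H2 bond forms at the methylene carbon, and the C9-N2 bond forms at the central nitrogen. At the saddle point the reacting atoms form a ring of four atoms, running C4, C9, N2, H2. The products are `C[CH3:4]`, ethane, in which C4 now bears the former H2 as its third hydrogen, and `N[N:2](N)[C:9](=O)O`, in which N2 now bears the carboxyl group beside its two amino groups.

One level throughout, B3LYP-D3(BJ)/def2-SVP, gas phase, geometries and harmonic frequencies included; in this class two molecules meet at the saddle point; each barrier is taken from the separated molecules. The zero-point energy is the vibrational energy left at absolute zero; the saddle point's share less the starting point's is added to the electronic barrier. This step has an electronic barrier of 63.8 kcal/mol; with zero-point energy it stands at 60.9 kcal/mol: a correction of -2.9 kcal/mol. The class is counted over 88 steps: their median correction is -1.9 kcal/mol, and four in five of them fall between -2.9 kcal/mol and -0.5 kcal/mol; the step told here lies at the lower end of that range. On a further step of the class take 1.9 kcal/mol off the electronic barrier and keep a margin of 1.4 kcal/mol: that held in at least four of five counted steps. For this step the median correction gives 61.9 kcal/mol, the computed barrier 60.9 kcal/mol: a gap of 1.0 kcal/mol, inside the margin. On the same geometries the more reliable ωB97M-V/def2-TZVP gives this step an electronic barrier of 73.6 kcal/mol.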